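`C[Si](C)(C)[c:6]1[cH:1][cH:9]oc(=O)[cH:3]1.FC(F)[C:5]#[CH:2]`

C3-C2 and C9-C5 have to be made in `C[Si](C)(C)[c:6]1[cH:1][cH:9]oc(=O)[cH:3]1.FC(F)[C:5]#[CH:2]>>C[Si](C)(C)[C:6]1=[CH:1][C@H:9]2OC(=O)[C@@H:3]1[CH:2]=[C:5]2C(F)F`, and C3-C6, C1-C9 and C2-C5 each have to give up one bond. The step drawn here, read from left to right, is a Diels-Alder reaction of a 2-pyrone with an alkyne.

The pyrone is `C[Si](C)(C)[c:6]1[cH:1][cH:9]oc(=O)[cH:3]1`: a six-membered ring of five carbons and one oxygen. Walking round from the carbonyl carbon: C3 bears a hydrogen, C6 bears the trimethylsilyl group, C1 bears a hydrogen, and C9 bears a hydrogen and the ring oxygen, which leads back to the carbonyl carbon. Drawn with localised bonds, C3, C6, C1 and C9 make up the diene, with double bonds at C3-C6 and C1-C9 and a single bond at C6-C1. The trimethylsilyl group therefore stands on an inner diene carbon, directly bonded to the end carbon C3.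

The alkyne is `[CH:2]#[C:5]C(F)F`, a terminal one: C2 bears a hydrogen and C5 bears the difluoromethyl group. As drawn, C3, the diene end next to the carbonyl carbon, takes the alkyne carbon C2, and C9, the diene end next to the ring oxygen, takes C5. C3-C6 drops to a single bond, C1-C9 drops to a single bond, C6-C1 rises to a double bond, and C2-C5 drops to a double bond.

The product is `C[Si](C)(C)[C:6]1=[CH:1][C@H:9]2OC(=O)[C@@H:3]1[CH:2]=[C:5]2C(F)F`, a bridged bicycle. Its new ring of six carbons runs C3, C6, C1, C9, C5, C2, and the ester group now spans C3 and C9 as a bridge. C3 bears a hydrogen, the carbonyl carbon, C6 and C2; C9 bears a hydrogen, the ring oxygen, C1 and C5.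

Both barriers are electronic energies in the gas phase, counted from the separated molecules, on geometries from B3LYP-D3(BJ)/def2-SVP. At M06-2X/def2-TZVP this step's barrier is 19.2 kcal/mol, at ωB97M-V/def2-TZVP 18.8 kcal/mol: a move by -0.4 kcal/mol. Eight of ten of the 77 steps of its class computed alike show a move between -0.9 kcal/mol and +0.1 kcal/mol, with a median of -0.6 kcal/mol: this step lies inside that span. A next step of this class computed alike: its barrier at M06-2X/def2-TZVP plus the class's median, give or take 0.7 kcal/mol, is what to expect at ωB97M-V/def2-TZVP: it held in eight of ten or more of these steps. For this step too the sum came within the allowance: 18.6 kcal/mol, 0.2 kcal/mol from its barrier at ωB97M-V/def2-TZVP; without the median added the miss is 0.4 kcal/mol; this step is itself among the 77 steps counted.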